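The question is how high the barrier of the step `C1CCC([NH2+:1][BH3-:5])C1.C[N:6]=[CH2:8]>>C1CCC([NH:1][BH2:5])C1.C[NH:6][CH3:8]` lies, how long the changing bonds are at its transition state, and where on the path that transition state sits. The forecaster could see the structures, the bonds that change, the level and the medium, but it could see no number of the calculation.

As drawn, from left to right, this step is a transfer of two hydrogens from an amine borane to an imine. Partner A is `[BH3-:5][NH2+:1]C1CCCC1`, which bears N1, H5, B5 and H1, and partner B is `[CH2:8]=[N:6]C`, which bears N6 and C8. In partner A, N1 carries H1, B5 and the cyclopentyl ring, a ring of five carbons, and B5 carries H5. The drawing puts a formal plus charge on N1 and a formal minus charge on B5. In partner B, N6 carries a methyl group and is double-bonded to C8, a methylene end. As drawn, H1-N1 and B5-H5 break, H1-N6 and H5-C8 form, and C8-N6 drops to a single bond.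

The forecaster reasoned that the cyclopentyl group on N1 would make the hydrogens on B5 more hydridic and so ease the departure of H5. It reasoned that the methyl group on N6 would raise the basicity of that nitrogen and favour the acceptance of H1. It thought that the open methylene end at C8 would offer easy access. The forecaster concluded that these features should keep the barrier below that of the unsubstituted parent partners.

The forecaster reasoned that the transfer of H5 to C8 would run ahead of the transfer of H1 to N6, since H5 would be the softer partner and C8 the electrophilic site. It expected H5-C8 to be well formed at the transition state. The forecaster pictured H1 as still largely on N1 and H1-N1 as only a little stretched. It reasoned that the advanced hydride part and the lagging proton part would balance. It concluded that the transition state should be central.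

The saddle point in the calculation has a single imaginary frequency of 1239i cm-1. H1-N6 makes up 41% of the stretching of the four forming and breaking bonds in the imaginary mode, and H1-N1 makes up 39% of the stretching of the four forming and breaking bonds in the imaginary mode. H5-C8 makes up 12% of the stretching of the four forming and breaking bonds in the imaginary mode, and B5-H5 makes up 7% of the stretching of the four forming and breaking bonds in the imaginary mode.

At the carbon end the optimised structure has H5-C8 at 1.51 Å at the transition state. The forecast of 1.45 Å for H5-C8 came out 0.06 Å too short, which counts as a hit. On the side of N1, the bond to H1 starts from H1-N1 at 1.04 Å at the reactant end of the path and reaches H1-N1 at 1.23 Å at the transition state. The forecast of 1.15 Å for H1-N1 came out 0.08 Å too short, which counts as a hit. The remaining two bonds stand at H1-N6 at 1.35 Å and B5-H5 at 1.36 Å.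

What do the bond orders say of this same structure? Here by bond order is meant the Wiberg bond order in the IAO basis, by charge the IAO charge, at B3LYP-D3(BJ)/def2-SVP. The bond order of H1-N6 at the transition state, 0.39, and that of H5-C8, 0.35, are about the same, and the bond order of H1-N1 at the transition state, 0.50, is smaller than that of B5-H5, 0.59. The two heavy-atom bonds of the ring of reacting atoms carry a C8-N6 bond order of 1.48 at the transition state and a B5-N1 bond order of 0.93. Along the path the bonds change in one stage, and along the path H1-N6 and H5-C8 change together. At the transition state, H1-N6, H5-C8, H1-N1 and B5-H5 are about equally far along, with a synchronicity of 0.98 at the transition state. The forecast that the transfer of H5 would run ahead of the transfer of H1 does not hold. The four forming and breaking bonds have made 38% of their change in bond order on average at the transition state. The blind forecast that the transition state would be central does not hold: the saddle point is early.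

How much charge crosses between the partners at this point? Partner A has given up 0.09 e of charge at the transition state, and partner B has taken up 0.09 e of charge at the transition state. On the atoms themselves, B5 moves from B5 with a charge of -0.37 e at the reactant end of the path to B5 with a charge of -0.23 e at the transition state. At the other end, N6 moves from N6 with a charge of -0.24 e at the reactant end of the path to N6 with a charge of -0.36 e at the transition state.

Energies come at the close, and unless the sentence names something else, read every energy as electronic energy with zero-point energy at ωB97M-V/def2-TZVP on geometries from B3LYP-D3(BJ)/def2-SVP in the gas phase and every barrier as measured from the separated molecules. For the frontier orbitals, the gap from the HOMO of partner B to the LUMO of partner A at B3LYP-D3(BJ)/def2-SVP, 7.5 eV, is larger than the gap from the HOMO of partner A to the LUMO of partner B at B3LYP-D3(BJ)/def2-SVP, 6.9 eV. What does it cost to bring the partners into the shape of the saddle point? The electronic distortion energy of partner A at B3LYP-D3(BJ)/def2-SVP in the gas phase, 26.3 kcal/mol, is larger than that of partner B, 9.6 kcal/mol. Against that cost stands an electronic interaction energy of -30.6 kcal/mol between the two distorted partners at the transition state at B3LYP-D3(BJ)/def2-SVP in the gas phase. The step as a whole has a reaction energy that comes to -27.4 kcal/mol in electronic energy with zero-point energy between the separate, relaxed molecules of the two sides at ωB97M-V/def2-TZVP//B3LYP-D3(BJ)/def2-SVP in the gas phase.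

How high is the climb? A first figure is a barrier that comes to 5.2 kcal/mol in electronic energy above the separated molecules at B3LYP-D3(BJ)/def2-SVP in the gas phase. The final figure is a barrier that comes to 11.6 kcal/mol in electronic energy with zero-point energy above the separated molecules at ωB97M-V/def2-TZVP//B3LYP-D3(BJ)/def2-SVP in the gas phase. The blind forecast of 18.0 kcal/mol for the barrier in electronic energy with zero-point energy above the separated molecules at ωB97M-V/def2-TZVP//B3LYP-D3(BJ)/def2-SVP in the gas phase came out 6.4 kcal/mol too high.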